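In `C[C:2](=O)[O:9]N[CH:4]=[O:5]` the carbonyl carbon C2 carries a methyl group, its own doubly bonded oxygen and the single-bonded oxygen O9. O9 is joined on its other side to a nitrogen that bears one hydrogen. The same nitrogen holds the formyl carbon C4, which carries one hydrogen and the doubly bonded oxygen O5.

What has to change to reach `C[C:2](=O)[O:5][CH:4]1N[O:9]1`? The acetyl group leaves O9 and arrives on O5: C2-O9 breaks and C2-O5 forms. O9, still attached to nitrogen, turns to the formyl carbon, and C4-O9 forms. C4-O5 drops to a single bond. The product therefore contains a ring of three atoms, made of C4, the nitrogen and O9, with the acetoxy group hanging from C4.

Which atoms are tied up in the act itself? C2, O9, C4 and O5, and at the saddle point these reacting atoms form a ring of four atoms. The nitrogen keeps both of its neighbours throughout.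

Where do the structures come from? The saddle point and the minima on both sides were optimised at B3LYP-D3(BJ)/def2-SVP; every other level named below is a single point on those structures. How high is the barrier at each of these levels, and by how much does the number differ between them?

A convention is needed before any energy appears: energies are given in electronic energy at B3LYP-D3(BJ)/def2-SVP in the gas phase, unless something else is named, and a barrier is counted from the minimum at the reactant end of the path.

For the acetyl shift with ring closure, keeping the structures of the saddle point and of the minima on both sides as B3LYP-D3(BJ)/def2-SVP gave them, the barrier in electronic energy above the minimum at the reactant end of the path in the gas phase is 65.6 kcal/mol at B3LYP-D3(BJ)/def2-SVP, 65.5 kcal/mol at M06-2X/def2-TZVP and 63.0 kcal/mol at ωB97M-V/def2-TZVP.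

What separates the two minima? At the geometry's own level the step has a 29.0 kcal/mol reaction energy in electronic energy between the minima at the two ends of the path at B3LYP-D3(BJ)/def2-SVP in the gas phase. The next level yields a 24.2 kcal/mol reaction energy in electronic energy between the minima at the two ends of the path at M06-2X/def2-TZVP//B3LYP-D3(BJ)/def2-SVP in the gas phase. The third yields a 25.6 kcal/mol reaction energy in electronic energy between the minima at the two ends of the path at ωB97M-V/def2-TZVP//B3LYP-D3(BJ)/def2-SVP in the gas phase.

What remains is each shift of the barrier against the geometry's own level, in the same order. Set against B3LYP-D3(BJ)/def2-SVP, M06-2X/def2-TZVP//B3LYP-D3(BJ)/def2-SVP moves the barrier, counted from the minimum at the reactant end of the path, by 0.2 kcal/mol, which counts as about the same, both in electronic energy in the gas phase. Set against B3LYP-D3(BJ)/def2-SVP, ωB97M-V/def2-TZVP//B3LYP-D3(BJ)/def2-SVP lowers the barrier, counted from the minimum at the reactant end of the path, by 2.6 kcal/mol, both in electronic energy in the gas phase.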